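The question is this: what barrier does the calculation give for `O=[C:6]1[CH:1]=[C:4](c2ccccc2)[C@@H:2]1C(F)(F)F>>O=[C:6]=[CH:1]/[C:4](c1ccccc1)=[CH:2]\C(F)(F)F`, and how far does that number differ from one level of theory to another?

One bond has to break: C6-C2, the ring bond between the carbonyl carbon C6 and C2, the atom that carries the trifluoromethyl group. No new bond forms between separate atoms, and the remaining changes are changes of bond order. C6-C1 rises to a double bond, C4-C2 rises to a double bond, and C1-C4 drops to a single bond. C4 carries the phenyl group on both sides of the arrow. As drawn on the left, C6, C1, C4 and C2 make a four-membered ring; as drawn on the right, they make an open chain, with C6 bonded to oxygen and to C1.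

The step drawn here, read from left to right, is an electrocyclic ring opening of a cyclobutenone to a vinylketene.

The saddle point and the minima on both sides were optimised at B3LYP-D3(BJ)/def2-SVP in gas phase, and every other level is a single point on those geometries. Three things are open. How high is the barrier at the level of the geometry? What does going to each other level do to it? And what does the energy between the two sides come to, level by level?

Barriers are counted from the reactant at its lowest located minimum; unless something else is named they are given in electronic energy, in the gas phase, at B3LYP-D3(BJ)/def2-SVP.

Take the shifts first, beginning with the level that carries the same basis set. In electronic energy in the gas phase, the change from B3LYP-D3(BJ)/def2-SVP to B3LYP/def2-SVP//B3LYP-D3(BJ)/def2-SVP moves the barrier, counted from the reactant at its lowest located minimum, by 0.6 kcal/mol, which counts as about the same.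

A change of basis set comes next. In electronic energy in the gas phase, the change from B3LYP-D3(BJ)/def2-SVP to B3LYP-D3(BJ)/def2-TZVP//B3LYP-D3(BJ)/def2-SVP lowers the barrier, counted from the reactant at its lowest located minimum, by 2.3 kcal/mol.

Three levels remain, and the first of them has the basis set of the geometry's level. In electronic energy in the gas phase, the change from B3LYP-D3(BJ)/def2-SVP to ωB97X-D/def2-SVP//B3LYP-D3(BJ)/def2-SVP raises the barrier, counted from the reactant at its lowest located minimum, by 5.3 kcal/mol.

The second of them has the basis set met a moment ago. In electronic energy in the gas phase, the change from B3LYP-D3(BJ)/def2-SVP to ωB97X-D/def2-TZVP//B3LYP-D3(BJ)/def2-SVP raises the barrier, counted from the reactant at its lowest located minimum, by 3.1 kcal/mol.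

One basis set is left to take. In electronic energy in the gas phase, the change from B3LYP-D3(BJ)/def2-SVP to ωB97X-D/6-311+G(d,p)//B3LYP-D3(BJ)/def2-SVP raises the barrier, counted from the reactant at its lowest located minimum, by 3.3 kcal/mol.

Now the barriers themselves, in the same order of levels. The reference value is a 25.3 kcal/mol barrier in electronic energy above the reactant at its lowest located minimum at B3LYP-D3(BJ)/def2-SVP in the gas phase. The first of the single points gives a 25.9 kcal/mol barrier in electronic energy above the reactant at its lowest located minimum at B3LYP/def2-SVP//B3LYP-D3(BJ)/def2-SVP in the gas phase. The second gives a 23.0 kcal/mol barrier in electronic energy above the reactant at its lowest located minimum at B3LYP-D3(BJ)/def2-TZVP//B3LYP-D3(BJ)/def2-SVP in the gas phase. The calculation then has a 30.6 kcal/mol barrier in electronic energy above the reactant at its lowest located minimum at ωB97X-D/def2-SVP//B3LYP-D3(BJ)/def2-SVP in the gas phase. Next stands a 28.5 kcal/mol barrier in electronic energy above the reactant at its lowest located minimum at ωB97X-D/def2-TZVP//B3LYP-D3(BJ)/def2-SVP in the gas phase. The list of barriers closes with a 28.6 kcal/mol barrier in electronic energy above the reactant at its lowest located minimum at ωB97X-D/6-311+G(d,p)//B3LYP-D3(BJ)/def2-SVP in the gas phase.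

The two sides of the step remain, again in the same order of levels. The list opens with a reaction energy in electronic energy between the separate, relaxed molecules of the two sides at B3LYP-D3(BJ)/def2-SVP in the gas phase that comes to 0.9 kcal/mol. Next stands a reaction energy in electronic energy between the separate, relaxed molecules of the two sides at B3LYP/def2-SVP//B3LYP-D3(BJ)/def2-SVP in the gas phase that comes to 1.5 kcal/mol. The third entry is a reaction energy in electronic energy between the separate, relaxed molecules of the two sides at B3LYP-D3(BJ)/def2-TZVP//B3LYP-D3(BJ)/def2-SVP in the gas phase that comes to -2.6 kcal/mol. The fourth is a reaction energy in electronic energy between the separate, relaxed molecules of the two sides at ωB97X-D/def2-SVP//B3LYP-D3(BJ)/def2-SVP in the gas phase that comes to 5.1 kcal/mol. The fifth is a reaction energy in electronic energy between the separate, relaxed molecules of the two sides at ωB97X-D/def2-TZVP//B3LYP-D3(BJ)/def2-SVP in the gas phase that comes to 1.9 kcal/mol. The list closes with a reaction energy in electronic energy between the separate, relaxed molecules of the two sides at ωB97X-D/6-311+G(d,p)//B3LYP-D3(BJ)/def2-SVP in the gas phase that comes to 2.4 kcal/mol.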